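Two bonds have to be made in `COC(=O)[C:7]#[N+:2][N-:8]C.c1csc([CH:9]=[O:6])c1>>COC(=O)[C:7]1=[N:2][N:8](C)[C@H:9](c2cccs2)[O:6]1`: C7-O6 and N8-C9. Neither molecule loses a bond outright. O6-C9, the double bond of the carbonyl group, drops to a single bond, and C7-N2, drawn triple on the left, stands double on the right.

What do the two ends of the new ring look like as drawn? On the left, C7 carries the ester group and is tied to N2. N2 bears the formal positive charge, and N8, with its methyl group, bears the formal negative charge. C9 carries one hydrogen and the thiophene ring. On the right both formal charges are gone, and C7, N2, N8, C9 and O6 make up a five-membered ring.

As drawn, from left to right, this step is a 1,3-dipolar cycloaddition of a nitrile imine to a carbonyl group.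

Where does the saddle point of this step come from? It was optimised at B3LYP-D3(BJ)/def2-SVP, as were the minima on both sides. At the saddle point the reacting atoms form a ring of five atoms. Every other level named in this text is a single point on those geometries.

Three questions are open. How high is the barrier at each level? What reaction energy does each level give? And how far does each barrier lie from the one at the level of the geometries?

The level is B3LYP-D3(BJ)/def2-SVP in the gas phase and the energies are given in electronic energy, unless something else is named; a barrier is counted from the separated molecules.

The barrier comes first, at the level where the geometries were found. The calculation arrives at a barrier of 3.6 kcal/mol in electronic energy above the separated molecules at B3LYP-D3(BJ)/def2-SVP in the gas phase.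

What do the single points give? One of them keeps the functional of the optimisation and changes the basis set alone. Its answer is a barrier of 3.8 kcal/mol in electronic energy above the separated molecules at B3LYP-D3(BJ)/6-31G(d)//B3LYP-D3(BJ)/def2-SVP in the gas phase. Two further levels remain. The first of these brings a barrier of 7.0 kcal/mol in electronic energy above the separated molecules at PBE0-D3(BJ)/def2-TZVP//B3LYP-D3(BJ)/def2-SVP in the gas phase. The second brings a barrier of 11.0 kcal/mol in electronic energy above the separated molecules at ωB97X-D/def2-TZVP//B3LYP-D3(BJ)/def2-SVP in the gas phase.

What about the far end of the step, the product `COC(=O)C1=NN(C)[C@H](c2cccs2)O1` set against the two reactants? At the level of the geometries the step has a reaction energy of -45.2 kcal/mol in electronic energy between the separate, relaxed molecules of the two sides at B3LYP-D3(BJ)/def2-SVP in the gas phase. The single point with the other basis set gives a reaction energy of -45.2 kcal/mol in electronic energy between the separate, relaxed molecules of the two sides at B3LYP-D3(BJ)/6-31G(d)//B3LYP-D3(BJ)/def2-SVP in the gas phase. Next comes a reaction energy of -49.1 kcal/mol in electronic energy between the separate, relaxed molecules of the two sides at PBE0-D3(BJ)/def2-TZVP//B3LYP-D3(BJ)/def2-SVP in the gas phase. The remaining level gives a reaction energy of -47.6 kcal/mol in electronic energy between the separate, relaxed molecules of the two sides at ωB97X-D/def2-TZVP//B3LYP-D3(BJ)/def2-SVP in the gas phase.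

That leaves the distance of each barrier from the one at the level of the geometries, taken in the same order as before. For the change of basis set, set against B3LYP-D3(BJ)/def2-SVP, B3LYP-D3(BJ)/6-31G(d)//B3LYP-D3(BJ)/def2-SVP moves the barrier, counted from the separated molecules, by 0.2 kcal/mol, which counts as about the same, both in electronic energy in the gas phase. For the next level, set against B3LYP-D3(BJ)/def2-SVP, PBE0-D3(BJ)/def2-TZVP//B3LYP-D3(BJ)/def2-SVP raises the barrier, counted from the separated molecules, by 3.4 kcal/mol, both in electronic energy in the gas phase. And for the remaining level, set against B3LYP-D3(BJ)/def2-SVP, ωB97X-D/def2-TZVP//B3LYP-D3(BJ)/def2-SVP raises the barrier, counted from the separated molecules, by 7.4 kcal/mol, both in electronic energy in the gas phase.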